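Start with the reaction as drawn, and with the groups on its reacting atoms: `CNC(=O)[C@H:8]([CH3:3])[O:5][C:4](SC)=[S:6]>>CNC(=O)[CH:8]=[CH2:3].CS[C:4](=[O:5])[SH:6]`. As drawn, from left to right, this step is a Chugaev elimination. The reactant, `CNC(=O)[C@H:8]([CH3:3])[O:5][C:4](=[S:6])SC`, is built around a stereocentre, C8. What does C8 carry? One hydrogen, the methylamide carbonyl group, the methyl carbon C3, and the oxygen O5. Now follow O5 outward: it links C8 to C4, so these two carbons are joined through one oxygen. And C4? It is a thiocarbonyl carbon, bearing a methylthio group and double-bonded to the sulfur S6. What you have, then, is a xanthate ester on the carbon next to an amide carbonyl.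

Where is the hydrogen that moves? It is H3, one of the three hydrogens on C3, and C3 is bonded directly to C8, the carbon that bears the oxygen. So look at the two ends of the chain of reacting atoms: a methyl hydrogen at one end, a thiocarbonyl sulfur at the other.

Which bonds change? Take them one at a time. H3-S6 forms, and H3-C3 breaks: the hydrogen passes from carbon to sulfur. C8-O5 breaks as well, and that cuts the xanthate away from the carbon chain of the amide. At the saddle point, H3, C3, C8, O5, C4 and S6 form a ring of six atoms.

What comes out? Two molecules. In `[CH2:3]=[CH:8]C(=O)NC` a new double bond joins C3 and C8: C3 is now a terminal methylene, and C8 bears the methylamide group and one hydrogen. In `CS[C:4](=[O:5])[SH:6]` a new double bond joins C4 and O5, C4-S6 is a single bond, and S6 bears the former H3, with the methylthio group still on C4.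

On geometries from B3LYP-D3(BJ)/def2-SVP throughout: electronic energies in the gas phase, with barriers from the reactant at its lowest located minimum. This step's barrier reads 36.6 kcal/mol at B3LYP-D3(BJ)/def2-SVP and 35.6 kcal/mol at B3LYP-D3(BJ)/def2-TZVP, a move by -1.0 kcal/mol. The 105 steps of its class computed alike show -1.6 kcal/mol in the median for that change, eight of ten between -2.3 kcal/mol and -1.0 kcal/mol: this step lies at the upper edge of that span. What to allow for on a next step of this class computed alike: 0.7 kcal/mol around the barrier at B3LYP-D3(BJ)/def2-SVP with the class's median added, as in eight of ten or more of these steps. This step's own sum, 35.0 kcal/mol, misses its barrier at B3LYP-D3(BJ)/def2-TZVP by 0.6 kcal/mol: within the allowance; without the median added the miss is 1.0 kcal/mol; this step is itself among the 105 steps counted. This step's barrier is better taken from ωB97M-V/def2-TZVP, which on the same geometries gives 43.9 kcal/mol.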